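Let us start where the forecaster started, with the structures alone on the board: `CC(=O)Oc1cccc([C:2]#[N+:3][S-:6])c1.[CH:1]#[CH:5]>>CC(=O)Oc1cccc(-[c:2]2[n:3][s:6][cH:5][cH:1]2)c1`. The forecaster thought the small molecule looked plain and unactivated, and that it should do nothing to lower a barrier. The step drawn here, read from left to right, is a 1,3-dipolar cycloaddition of a nitrile sulfide to an alkyne. Partner A is `CC(=O)Oc1cccc([C:2]#[N+:3][S-:6])c1`, which bears C2, N3 and S6, and partner B is `[CH:1]#[CH:5]`, which bears C1 and C5. We can read a few things straight off the drawing. C2 carries the benzene ring, and the acetoxy group on that ring sits meta to C2. C2-C1 and S6-C5 are the two bonds that form. The product carries a five-membered ring with nitrogen and sulfur side by side.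

Let us follow the forecast from here, one step at a time. The forecaster reasoned that a dipole of this kind should still react readily with its soft sulfur end. It thought the aryl group on C2 would raise the barrier slightly by delocalizing the dipole. It judged the ester group too remote to shift much. The forecaster expected the free-energy barrier to exceed the electronic one, since translational and rotational freedom would be lost on going from a loose complex to a tight cyclic transition state. The forecaster expected the ring closure to release a great deal of energy, so the transition state should come early, with both forming bonds still long. It expected C2-C1 to be the shorter partial bond, since that bond should end near a normal carbon-carbon length. It reasoned that S6-C5 would stay the longer one, with a larger, softer sulfur at its end and a longer final bond.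

Now we open the calculation. The path runs in one stage, and the saddle point carries a single imaginary frequency of 386i cm-1. Before we write any energy on the board, a word on conventions: energies are given in free energy (harmonic, 1 M) at ωB97M-V/def2-TZVP//B3LYP-D3(BJ)/def2-SVP in the gas phase, unless something else is named, and a barrier is counted from the complex of the two partners. Between the two ends of the path we have a -74.6 kcal/mol reaction energy in free energy (harmonic, 1 M) between the minima at the two ends of the path at ωB97M-V/def2-TZVP//B3LYP-D3(BJ)/def2-SVP in the gas phase. For the climb, the calculation gives a 5.3 kcal/mol barrier in electronic energy above the separated molecules at B3LYP-D3(BJ)/def2-SVP in the gas phase. The figure we came for is a 17.8 kcal/mol barrier in free energy (harmonic, 1 M) above the complex of the two partners at ωB97M-V/def2-TZVP//B3LYP-D3(BJ)/def2-SVP in the gas phase. The blind forecast of 22.0 kcal/mol for the barrier in free energy (harmonic, 1 M) above the complex of the two partners at ωB97M-V/def2-TZVP//B3LYP-D3(BJ)/def2-SVP in the gas phase lies 4.2 kcal/mol over the calculated value.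

Let us turn to the geometry. The optimised structure has C2-C1 at 2.27 Å at the transition state. The forecast of 2.25 Å for C2-C1 is 0.02 Å shorter than the calculated value and counts as a hit. At the sulfur end we read S6-C5 at 2.77 Å. The forecast of 2.55 Å for S6-C5 is 0.22 Å shorter than the calculated value. The finished ring has C2-C1 at 1.44 Å at the product end of the path and S6-C5 at 1.72 Å. We look next at the motion across the saddle: of the stretching of the two forming bonds in the imaginary mode, C2-C1 makes up 78%, and of the stretching of the two forming bonds in the imaginary mode, S6-C5 makes up 22%.

What does it cost to reach this shape? The electronic distortion energy of partner B at B3LYP-D3(BJ)/def2-SVP in the gas phase, 5.6 kcal/mol, is smaller than that of partner A, 13.2 kcal/mol. Against that stands an electronic interaction energy of -13.4 kcal/mol between the two distorted partners at the transition state at B3LYP-D3(BJ)/def2-SVP in the gas phase. On the frontier orbitals, the gap from the HOMO of partner B to the LUMO of partner A at B3LYP-D3(BJ)/def2-SVP, 6.0 eV, is smaller than the gap from the HOMO of partner A to the LUMO of partner B at B3LYP-D3(BJ)/def2-SVP, 6.7 eV. For our bookkeeping from here on, charges are IAO charges and bond orders are Wiberg bond orders in the IAO basis, at B3LYP-D3(BJ)/def2-SVP. Partner A has given up 0.03 e of charge at the transition state, and partner B has taken up 0.03 e of charge at the transition state.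

What of the bonds themselves? The saddle point shows a C2-C1 bond order of 0.24 at the transition state and an S6-C5 bond order of 0.22. The two bonds that give up order stand at a C2-N3 bond order of 2.15 and a C1-C5 bond order of 2.69. C2-C1 has covered 20% of the way to its product bond order, and S6-C5 has covered 18% of the way to its product bond order. The two forming bonds have made 19% of their change in bond order on average. Where along the path does that put the saddle point? The blind forecast that the transition state would be early holds: this is an early transition state.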